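`[CH:7]#[N+:8][CH2-:1].Fc1cc(F)cc(C[C:9]#[CH:3])c1>>Fc1cc(F)cc(C[C:9]2=[CH:3][CH2:1][N:8]=[CH:7]2)c1`

`CC[C:7]#[N+:8][CH2-:1].Fc1cc(F)cc(C[C:9]#[CH:3])c1>>CC[C:7]1=[N:8][CH2:1][CH:3]=[C:9]1Cc1cc(F)cc(F)c1`

As drawn, from left to right, either reaction is a 1,3-dipolar cycloaddition of a nitrile ylide to an alkyne.

Both reactions use the same terminal alkyne. Its triple bond runs between C9 and C3: C3 carries a hydrogen, and C9 carries a methylene linked to a benzene ring with fluorine at both positions meta to that link. Both also use a nitrile ylide with the same backbone: C7 is triple-bonded to N8, which bears the formal positive charge, and N8 is singly bonded to C1, a methylene end with the formal negative charge.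

In the hydrogen member and the ethyl member alike, two bonds form: C7-C9 and C1-C3. No bond breaks outright. C9-C3 drops to a double bond, and the triple bond of the ylide becomes a carbon-nitrogen double bond in the ring.

The one group that is changed stands on C7. In the hydrogen member C7 carries a hydrogen; in the ethyl member it carries an ethyl group, joined through its methylene carbon. This position is directly on a reacting atom, the one that takes on the new bond to C9.

Each product is a neutral five-membered ring with one nitrogen, running C9, C3, C1, N8, C7, with C1 as its ring methylene. The fluorinated benzyl arm stays on C9, and the carbon next to it, C7, keeps the hydrogen of the hydrogen member or the ethyl group of the ethyl member.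

At 1.0 kcal/mol or less a gap counts as too close to call; for either member a barrier is the height above the separated molecules; the numbers compared are electronic energies at B3LYP-D3(BJ)/def2-SVP; both media use one set of geometries, optimised in the gas phase.

In the gas phase the barrier is 5.5 kcal/mol for the hydrogen member and 2.5 kcal/mol for the ethyl member: the ethyl member has the lower barrier, by 3.0 kcal/mol.

The hydrogen member comes to a barrier of 8.2 kcal/mol in a conductor-like polarizable continuum model of acetonitrile, the ethyl member to one of 5.0 kcal/mol: the two lie 3.2 kcal/mol apart, and the ethyl member has the lower barrier.

The hydrogen member's barrier moves by +2.7 kcal/mol from the gas phase to the conductor-like model of acetonitrile, the ethyl member's by +2.5 kcal/mol; with its sign, as the ethyl member's barrier less the hydrogen member's, the gap reads -3.0 kcal/mol and then -3.2 kcal/mol: a move of 0.2 kcal/mol.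

Taking the counted pairs of the class together, 242 pairs of 245 reactions, barriers move by 1.8 kcal/mol in the median, gaps by 0.4 kcal/mol, each taken without its sign; in eight of ten pairs the gap moves by 0.8 kcal/mol at most; of the 167 pairs whose gap is called in the gas phase, the order in the conductor-like model of acetonitrile is the same in 154, the reverse in none and too close to call in 13; this pair is one of those counted.

Turning to a further pair of the class, the gap in the gas phase carries over to the conductor-like model of acetonitrile as it is, within 0.8 kcal/mol in eight cases of ten; a barrier by itself moves by 1.8 kcal/mol in the median, at least twice as far as a gap (0.4 kcal/mol); the 0.8 kcal/mol comes from the spread of the gaps' moves and says nothing of the error of the continuum model.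

With 0.2 kcal/mol, the move of this pair's gap lies within the allowance of 0.8 kcal/mol; and the order stands: the lower barrier is the ethyl member's in the gas phase and in the conductor-like model of acetonitrile.

How often such an estimate holds was counted on some computed cases of the class; for further cases it may hold less often.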